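Furan pair, notes for later. Start with the drawing: `CN(C)C(=O)c1cc[c:6](-[c:5]2[n:9][o:3][c:7](=O)[o:1]2)o1>>CN(C)C(=O)c1cc[c:6]([N:9]=[C:5]=[O:1])o1.O=[C:7]=[O:3]`. C6 is a furan carbon next to the ring oxygen, and it carries C5 of a five-membered ring made of C5, N9, O3, C7 and O1, with a carbonyl oxygen on C7. C6-N9 forms, and C6-C5, N9-O3 and C7-O1 break. C5-O1 rises to a double bond in the isocyanate, and O3-C7 rises to a double bond in the carbon dioxide that leaves. That drawing carries the dimethylcarbamoyl group; its partner is `CC(C)(C)Oc1cc[c:6](-[c:5]2[n:9][o:3][c:7](=O)[o:1]2)o1`, with the tert-butoxy group in the same spot. The varied group sits on the other furan carbon bonded to the ring oxygen. That carbon gains and loses no bond, and it is no neighbour of a reacting atom: the furan oxygen stands between it and C6.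

Now what one would expect from the structures alone, going by a blind forecast. The forecaster pictured C6 sliding from C5 onto N9 as N9-O3 breaks. It reasoned that C6 would push electron density toward N9 and would carry partial positive character. A migrating carbon richer in electrons should then shift over a lower barrier. The forecaster judged the tert-butoxy group a strong donor that would feed density through the furan onto C6. It reasoned that the dimethylcarbamoyl group would pull density out of the ring and drain C6. The forecaster expected the tert-butoxy member to have the lower barrier. It reasoned that the effect would pass through a small ring, and it guessed a size for the gap.

Unless the sentence names something else, read every energy as electronic energy at ωB97M-V/def2-TZVP on geometries from B3LYP-D3(BJ)/def2-SVP in the gas phase and every barrier as measured from the reactant at its lowest located minimum. The blind forecast that the tert-butoxy member would have the lower barrier holds: the barrier in electronic energy above the reactant at its lowest located minimum at ωB97M-V/def2-TZVP//B3LYP-D3(BJ)/def2-SVP in the gas phase for the tert-butoxy member, 42.1 kcal/mol, is lower than that for the dimethylcarbamoyl member, 43.9 kcal/mol. From one member to the other, the barrier in electronic energy above the reactant at its lowest located minimum at ωB97M-V/def2-TZVP//B3LYP-D3(BJ)/def2-SVP in the gas phase of the tert-butoxy member lies 1.8 kcal/mol below that of the dimethylcarbamoyl member. On the size of that gap, the blind forecast of 2.5 kcal/mol for the gap by which the tert-butoxy member would lie below the other, both barriers taken in electronic energy above the reactant at its lowest located minimum at ωB97M-V/def2-TZVP//B3LYP-D3(BJ)/def2-SVP in the gas phase, came out 0.7 kcal/mol too large, which counts as a hit.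

Now the two transition states, bond by bond. Bond orders are Wiberg bond orders in the IAO basis and charges are IAO charges, at B3LYP-D3(BJ)/def2-SVP. The transition state is central in both members. The bonds at C6 come up for the dimethylcarbamoyl member: C6-C5 and C6-N9 are about equally far along at the transition state of the dimethylcarbamoyl member. Then N9-O3. At the transition state of the dimethylcarbamoyl member, N9-O3 is further along than C6-N9, and N9-O3 is further along than C6-C5 at the transition state of the dimethylcarbamoyl member. At the transition state of the tert-butoxy member, C6-N9 is less advanced than N9-O3, and at the transition state of the tert-butoxy member, N9-O3 is further along than C6-C5. Then C7-O1. C7-O1 is further along than C6-N9 at the transition state of the dimethylcarbamoyl member, and at the transition state of the dimethylcarbamoyl member, C6-C5 is less advanced than C7-O1. At the transition state of the tert-butoxy member, C6-N9 is less advanced than C7-O1, and at the transition state of the tert-butoxy member, C6-C5 is less advanced than C7-O1.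

Across the whole set of bonds, the two members are about the same in the mean share of their change in bond order that the four forming and breaking bonds have made, the charge on C5, the charge on N9 and the charge on C7, all at the transition state. On how evenly the bonds change, the two members show a synchronicity of 0.61 at the transition state of the dimethylcarbamoyl member and a synchronicity of 0.66 at the transition state of the tert-butoxy member. Next the ring oxygen that stays on C5. The charge on O1 at the transition state of the dimethylcarbamoyl member, -0.45 e, is more negative than that at the transition state of the tert-butoxy member, -0.42 e. Now where the step ends. The reaction energy in electronic energy between the separate, relaxed molecules of the two sides at ωB97M-V/def2-TZVP//B3LYP-D3(BJ)/def2-SVP in the gas phase for the dimethylcarbamoyl member, -40.6 kcal/mol, is lower than that for the tert-butoxy member, -38.2 kcal/mol. The pair also has a second set of barriers. The barrier in electronic energy above the reactant at its lowest located minimum at B3LYP-D3(BJ)/def2-SVP in the gas phase for the dimethylcarbamoyl member, 40.7 kcal/mol, is higher than that for the tert-butoxy member, 37.8 kcal/mol. That leaves O3, which parts from N9 and stays on C7. The charge on O3 at the transition state of the dimethylcarbamoyl member, -0.31 e, is more positive than that at the transition state of the tert-butoxy member, -0.36 e. Does the charge on O3 at the transition state go along with the barrier in this pair?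

In this pair the lower barrier in electronic energy above the reactant at its lowest located minimum at ωB97M-V/def2-TZVP//B3LYP-D3(BJ)/def2-SVP in the gas phase goes with the more negative charge on O3 at the transition state.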